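`[H]/N=[CH:2]/[C:5](C)(C)[C:6](C)=O`

Three bonds have to be made or broken, C6-H2, C2-H2 and C5-C6, in `[H]/N=[CH:2]/[C:5](C)(C)[C:6](C)=O>>C[C:5](C)=[C:2]=N.C[CH:6]=O`. In this step a carbon-hydrogen bond forms, a carbon-carbon bond breaks, a carbon-hydrogen bond breaks and a carbon-carbon single bond becomes a double bond; the steps of its class, steps that start from one molecule, taken from two public data sets and computed anew, all share this pattern of bonds between the same elements. In the steps of one class the same bonds change and the same ones share an atom; the members have at most 10 non-hydrogen atoms. The reactant `[H]/N=[CH:2]/[C:5](C)(C)[C:6](C)=O` is a single open-chain molecule, an imine and a ketone in one. C2 is the imine carbon: it carries H2, a double bond to a nitrogen that bears its own hydrogen, and a single bond to C5. C5 is a quaternary carbon with two methyl groups, and it joins C2 to C6. C6 is the ketone carbon, with a methyl group and a double bond to oxygen. H2 passes from C2 to C6 in this step: C2-H2 breaks and C6-H2 forms. C5-C6 breaks in the same step, and one molecule becomes two. At the saddle point the reacting atoms C2, H2, C6 and C5 form a ring of four atoms. C5-C2 rises to a double bond. The products are the ketenimine `C[C:5](C)=[C:2]=N`, with C2 between two double bonds, and acetaldehyde `C[CH:6]=O`, with the former H2 on C6. Gas phase, electronic energies, barriers from the minimum at the reactant end of the path; the geometries come from B3LYP-D3(BJ)/def2-SVP. 78.0 kcal/mol at B3LYP-D3(BJ)/def2-SVP, 83.3 kcal/mol at ωB97M-V/def2-TZVP: this step's barrier moves by +5.3 kcal/mol between the two. For that change the class's median is +2.7 kcal/mol over 309 steps computed alike; eight of ten lie between +0.1 kcal/mol and +5.4 kcal/mol; this step lies inside that span. Take the barrier at B3LYP-D3(BJ)/def2-SVP of a next step computed alike and add the median of its class; the barrier at ωB97M-V/def2-TZVP should lie within 2.7 kcal/mol of that: in the class itself that held for eight of ten or more of the steps. This step itself: 78.0 kcal/mol at B3LYP-D3(BJ)/def2-SVP against 83.3 kcal/mol at ωB97M-V/def2-TZVP, 5.3 kcal/mol apart; with the median added 80.7 kcal/mol, 2.6 kcal/mol apart: within the allowance. This step belongs to the 309 steps counted.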